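`C[C:5](C)=[S+:8][O-:4].c1cncc([C:9]#[CH:2])c1`

The bonds at issue are C5-C9, O4-C2, C5-S8 and C9-C2, all in this reaction: `C[C:5](C)=[S+:8][O-:4].c1cncc([C:9]#[CH:2])c1>>C[C:5]1(C)[S:8][O:4][CH:2]=[C:9]1c1cccnc1`.

As drawn, from left to right, this step is a 1,3-dipolar cycloaddition of a sulfine (a thiocarbonyl oxide) to an alkyne.

What are the two molecules on the left? The sulfine is a chain of three atoms, C5, S8 and O4, with a double bond C5-S8, a positive formal charge on S8 and a negative one on O4. C5 carries two methyl groups. The alkyne is a terminal one, with a triple bond C9-C2. C2 bears a hydrogen, and C9 bears a pyridine ring, attached through the ring carbon meta to the ring nitrogen.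

What stands on the right? One neutral molecule, with a ring of five atoms: C5, S8, O4, C2 and C9.

Which bonds are new? Two bonds form. C5-C9 joins the carbon of the sulfine to the alkyne carbon that bears the pyridine ring. O4-C2 joins the oxygen of the sulfine to the terminal alkyne carbon.

What is gone? No link between two atoms is lost outright. C5-S8 drops to a single bond. C9-C2 loses its third bond and stands as a double bond in the ring. The formal charges on S8 and O4 are gone as well.

Energies, geometries and harmonic frequencies alike come from B3LYP-D3(BJ)/def2-SVP, gas phase; throughout this class two molecules become one; the two reaction energies told here are taken between the separate, relaxed molecules of the two sides, as the product side's energy less the reactant side's; each species counts as an ideal gas at 1 atm, 298.15 K. The electronic reaction energy of this step, -56.6 kcal/mol, becomes -38.9 kcal/mol in free energy: the correction amounts to +17.7 kcal/mol. +14.3 kcal/mol is the entropy term by itself: two freely moving molecules have become one, which trades translation and rotation for vibration; beside the entropy term stands +3.4 kcal/mol of zero-point energy and thermal enthalpy. Over all 22,021 computed steps in which two molecules become one, whatever their class, none larger than 28 non-hydrogen atoms, the median correction is +18.1 kcal/mol, four in five from +16.1 kcal/mol to +19.7 kcal/mol; for a step whose class is not counted, that gives: electronic reaction energy plus 18.1 kcal/mol, margin 2.0 kcal/mol. That count is mostly of cycloadditions, though, and a whole class of any kind can lie outside its margin, often at about 15 kcal/mol. In this class by itself 679 steps are counted: a median correction of +17.8 kcal/mol, with four in five from +16.3 kcal/mol to +19.2 kcal/mol; the step told here stands inside that range. With the class known, add 17.8 kcal/mol to a further step's electronic reaction energy to get the one in free energy, with a margin of 1.5 kcal/mol (how far that range reaches from its median); the margins told here describe the correction's spread, not the reaction energy's accuracy. Here the rule by the count of molecules yields -38.5 kcal/mol and the calculation -38.9 kcal/mol: a gap of 0.4 kcal/mol, inside that rule's margin of 2.0 kcal/mol. By the class's rule the estimate is -56.6 kcal/mol plus 17.8 kcal/mol, or -38.8 kcal/mol: a gap of 0.1 kcal/mol to the computed -38.9 kcal/mol, inside that rule's margin of 1.5 kcal/mol; here the class's rule comes nearer. A basis as small as def2-SVP describes oxidised sulfur poorly. This step's electronic reaction energy is better taken from ωB97M-V/def2-TZVP, which on the same geometries gives -45.6 kcal/mol.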